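`CO[C@@:8]1(c2ccco2)[CH:3]=[CH:1][C:4]1=O`

The reactant is a cyclobutenone, a four-membered ring with one carbonyl group and one carbon-carbon double bond. C8, the saturated ring carbon, carries a methoxy group and a furan ring, and it is bonded to C3 and to C4. C4 is the carbonyl carbon, next to C8 on one side and C1 on the other. C3 and C1 are the two alkene carbons, each with one hydrogen. The reaction as drawn is `CO[C@@:8]1(c2ccco2)[CH:3]=[CH:1][C:4]1=O>>CO/[C:8](c1ccco1)=[CH:3]/[CH:1]=[C:4]=O`. The step drawn here, read from left to right, is an electrocyclic ring opening of a cyclobutenone to a vinylketene. Setting the two sides against each other, C4-C8 breaks and the ring is gone. C3-C8 rises to a double bond, and this double bond now holds the methoxy group and the furan ring on C8. C1-C3 drops to a single bond. C4-C1 rises to a double bond, and C4 keeps its oxygen, which gives the ketene unit at the end of the chain.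

Two questions are open. How high is the barrier between the ring and the open chain, and what is the energy of the open chain against the ring? How far does each number differ from level to level? The saddle point and the minima on both sides were optimised at B3LYP-D3(BJ)/def2-SVP, and every other level named here is a single point on those geometries. Unless something else is named, an energy here is an electronic energy at B3LYP-D3(BJ)/def2-SVP in the gas phase, and a barrier is counted from the minimum at the reactant end of the path. The ring opening has a barrier in electronic energy above the minimum at the reactant end of the path at B3LYP-D3(BJ)/def2-SVP in the gas phase that comes to 20.3 kcal/mol. For the whole step the calculation arrives at a reaction energy in electronic energy between the minima at the two ends of the path at B3LYP-D3(BJ)/def2-SVP in the gas phase that comes to -13.8 kcal/mol.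

The single points come next. What does the same saddle point give at the first of them? The ring opening comes out with a barrier in electronic energy above the minimum at the reactant end of the path at B3LYP/6-31G(d)//B3LYP-D3(BJ)/def2-SVP in the gas phase that comes to 21.0 kcal/mol. The whole step has a reaction energy in electronic energy between the minima at the two ends of the path at B3LYP/6-31G(d)//B3LYP-D3(BJ)/def2-SVP in the gas phase that comes to -11.3 kcal/mol. In electronic energy in the gas phase, the change from B3LYP-D3(BJ)/def2-SVP to B3LYP/6-31G(d)//B3LYP-D3(BJ)/def2-SVP moves the barrier, counted from the minimum at the reactant end of the path, by 0.7 kcal/mol, which counts as about the same.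

The next single point keeps the basis set of the geometry's own level. Here the ring opening has a barrier in electronic energy above the minimum at the reactant end of the path at B3LYP/def2-SVP//B3LYP-D3(BJ)/def2-SVP in the gas phase that comes to 20.6 kcal/mol. For the whole step there is a reaction energy in electronic energy between the minima at the two ends of the path at B3LYP/def2-SVP//B3LYP-D3(BJ)/def2-SVP in the gas phase that comes to -14.0 kcal/mol. In electronic energy in the gas phase, the change from B3LYP-D3(BJ)/def2-SVP to B3LYP/def2-SVP//B3LYP-D3(BJ)/def2-SVP moves the barrier, counted from the minimum at the reactant end of the path, by 0.3 kcal/mol, which counts as about the same.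

The single point after that changes only the basis set against the geometry's own level. What becomes of the two numbers? The ring opening now has a barrier in electronic energy above the minimum at the reactant end of the path at B3LYP-D3(BJ)/def2-TZVP//B3LYP-D3(BJ)/def2-SVP in the gas phase that comes to 19.2 kcal/mol. The whole step has a reaction energy in electronic energy between the minima at the two ends of the path at B3LYP-D3(BJ)/def2-TZVP//B3LYP-D3(BJ)/def2-SVP in the gas phase that comes to -13.8 kcal/mol. In electronic energy in the gas phase, the change from B3LYP-D3(BJ)/def2-SVP to B3LYP-D3(BJ)/def2-TZVP//B3LYP-D3(BJ)/def2-SVP lowers the barrier, counted from the minimum at the reactant end of the path, by 1.1 kcal/mol.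

The last single point closes the series, with another functional on that same basis set. The ring opening then shows a barrier in electronic energy above the minimum at the reactant end of the path at PBE0-D3(BJ)/def2-TZVP//B3LYP-D3(BJ)/def2-SVP in the gas phase that comes to 22.1 kcal/mol. The whole step shows a reaction energy in electronic energy between the minima at the two ends of the path at PBE0-D3(BJ)/def2-TZVP//B3LYP-D3(BJ)/def2-SVP in the gas phase that comes to -9.0 kcal/mol. In electronic energy in the gas phase, the change from B3LYP-D3(BJ)/def2-SVP to PBE0-D3(BJ)/def2-TZVP//B3LYP-D3(BJ)/def2-SVP raises the barrier, counted from the minimum at the reactant end of the path, by 1.8 kcal/mol.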